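`CC(C)/[CH:1]=[S+:8]/[O-:3].C1CC1[CH:6]=[CH2:2]>>CC(C)[C@H:1]1[S:8][O:3][C@H:6](C2CC2)[CH2:2]1`

`CC(C)/[CH:1]=[S+:8]/[O-:3].c1cc([CH:6]=[CH2:2])co1>>CC(C)[C@H:1]1[S:8][O:3][C@H:6](c2ccoc2)[CH2:2]1`

As drawn, from left to right, either reaction is a 1,3-dipolar cycloaddition of a sulfine (a thiocarbonyl oxide) to an alkene.

The cyclopropyl member and the 3-furyl member share one sulfine: a chain of C1, S8 and O3, with C1 doubly bonded to S8, a formal positive charge on S8 and a formal negative charge on O3, and with an isopropyl group and one hydrogen on C1. The alkene in each member has C2 as its unsubstituted methylene end and C6 as the carbon that carries the substituent. In both members two bonds form, C1-C2 and O3-C6; C1-S8 drops to a single bond, and so does C2-C6. The one group changed is the substituent on C6: a ring of three carbons in the cyclopropyl member, and in the 3-furyl member a furan ring bonded to C6 through a ring carbon that is not adjacent to the ring oxygen. This group sits directly on a reacting atom, C6, one end of the new O3-C6 bond. Each product is a saturated five-membered ring running C1, S8, O3, C6, C2, with sulfur and oxygen bonded to each other, the isopropyl group on C1 and the changed group on C6.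

The two barriers have the same kind of zero: the separated molecules; which barrier is the lower is said only for gaps over 1.0 kcal/mol; every barrier below is an electronic energy at B3LYP-D3(BJ)/def2-SVP; both media use one set of geometries, optimised in the gas phase. For the cyclopropyl member the barrier in the gas phase is 7.7 kcal/mol, for the 3-furyl member it is 6.9 kcal/mol; with 0.8 kcal/mol between the two, the barriers are too close to call. In a conductor-like polarizable continuum model of acetonitrile the calculation gives 9.5 kcal/mol for the cyclopropyl member and 8.1 kcal/mol for the 3-furyl member: the two lie 1.4 kcal/mol apart, and the 3-furyl member has the lower barrier. With the change of medium the cyclopropyl member's barrier moves by +1.8 kcal/mol and the 3-furyl member's by +1.2 kcal/mol; with its sign, as the 3-furyl member's barrier less the cyclopropyl member's, the gap reads -0.8 kcal/mol and then -1.4 kcal/mol: a move of 0.6 kcal/mol. Over 436 counted pairs, made of 356 reactions of this class, the median size of a barrier's move is 2.2 kcal/mol, that of a gap's move 0.7 kcal/mol; 1.1 kcal/mol or less is the move of eight gaps in ten; of the 297 pairs whose gap is called in the gas phase, the order in the conductor-like model of acetonitrile is the same in 252, the reverse in none and too close to call in 45; the count takes in this pair too. Should a further pair of this class come up, what the gap is in the gas phase serves as the estimate in the conductor-like model of acetonitrile, and eight of ten stay within 1.1 kcal/mol of that; a single barrier is another matter: its median move, 2.2 kcal/mol, is at least twice the gap's, 0.7 kcal/mol; none of these numbers says how accurate the continuum model is. This pair's own move of the gap, 0.6 kcal/mol, lies within the 1.1 kcal/mol that covers eight cases of ten; too close to call in the gas phase, the pair's order is called in the conductor-like model of acetonitrile: the 3-furyl member has the lower barrier.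

How often such an estimate holds was counted on some computed cases of the class; for further cases it may hold less often.

The members are compared by their exo transition states, and the endo ones are left out. A basis as small as def2-SVP describes oxidised sulfur poorly. Outside that comparison, on the same geometries, the more reliable ωB97M-V/def2-TZVP gives gas-phase barriers of 18.8 kcal/mol for the cyclopropyl member and 18.4 kcal/mol for the 3-furyl member.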